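Take the step as drawn and read it from its structures: `CCC(=O)[C:11]1=[CH:3][CH2:9][CH:1]=[C:2](C)[CH2:5]1>>CCC(=O)[c:11]1[cH:3][cH:9][cH:1][c:2](C)[cH:5]1.[H][H]`. As drawn, from left to right, this step is a loss of dihydrogen from a cyclohexa-1,4-diene to an arene.

What sits next to the reacting atoms? C5 is a ring methylene carbon, and its neighbours are C11, which carries the propanoyl group, and C2, which carries the methyl group. C9 is the other ring methylene carbon, and its neighbours are C3 and C1, each with a single hydrogen and no substituent. What is the molecule on the left, then? The diene `CCC(=O)[C:11]1=[CH:3][CH2:9][CH:1]=[C:2](C)[CH2:5]1` is a ketone built on a six-membered ring. And on the right? Two molecules stand there: the arene `CCC(=O)[c:11]1[cH:3][cH:9][cH:1][c:2](C)[cH:5]1`, a ketone whose benzene ring has the methyl group meta to the propanoyl group, and dihydrogen `[H][H]`. Which bonds are gone? C5-H5 breaks, and H9-C9 breaks. Which bond is new? H9-H5 forms, and C5 and C9 each keep one hydrogen. What of the ring? C9-C3, C9-C1, C11-C5 and C5-C2, drawn single in the diene, gain double-bond character in the arene. C3-C11 and C2-C1, drawn double in the diene, are ring bonds of the arene.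

The energies are electronic, in the gas phase; reaction energies are differences between the separate, relaxed molecules of the two sides; one set of geometries, optimised at B3LYP-D3(BJ)/def2-SVP, serves both levels. This step's reaction energy reads 0.8 kcal/mol at B3LYP-D3(BJ)/def2-SVP and 3.7 kcal/mol at ωB97M-V/def2-TZVP: the reaction energy shifts by +2.9 kcal/mol. Within the class, over 117 counted steps, the shift has a median of +2.7 kcal/mol, eight of ten from +2.3 kcal/mol to +3.5 kcal/mol; this step is among those counted and lies inside that span. For a further step in this class, add 2.7 kcal/mol to its reaction energy at B3LYP-D3(BJ)/def2-SVP to estimate the one at ωB97M-V/def2-TZVP, with a margin of 0.8 kcal/mol (how far the span above reaches from its median); that margin is on the change of level alone. This step by the rule: 0.8 kcal/mol plus 2.7 kcal/mol comes to 3.5 kcal/mol; the calculation at ωB97M-V/def2-TZVP has 3.7 kcal/mol, a gap of 0.2 kcal/mol, inside the margin.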